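Look at the first structure with me: `[H]/[O+]=[C-]\C(N)(O)/C(N)=C\C`, and with its labels `[H]/[O+:1]=[C-:7]\[C:2](N)(O)/[C:9](N)=[CH:8]\C`. What do you see? O1 carries a hydrogen and a formal positive charge. It is drawn with a double bond to C7, which carries the formal negative charge and has just one other neighbour, C2. C2 is a carbon with four single bonds: to C7, to an amino group, to a hydroxyl group and to C9. C9 holds an amino group of its own and is double-bonded to C8, the carbon with one hydrogen and the methyl group.

What does the opening step change? Here in step 1 C7-C9 forms and C2-C9 breaks. Read that on the drawing: the alkenyl group that is bonded to C2 in the reactant is bonded to C7 in the product, one carbon along. The product is `C/C=C(N)\C(O)=C(/N)O`, with labels `C/[CH:8]=[C:9](N)\[C:7]([OH:1])=[C:2](/N)O`. Both formal charges are gone. C7-O1 drops to a single bond, and O1 is now a plain hydroxyl oxygen. C7-C2 rises to a double bond. What you hold is an open chain of four carbons, C8, C9, C7 and C2, with C7-C9, the new bond, as the single bond between two double bonds. There is no ring anywhere in this drawing.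

What does the saddle point of this step look like? Three of the four reacting atoms, C2, C7 and C9, form a ring there, and O1 stands outside it. How far apart are the atoms of the two bonds that trade places? The optimised structure has lengths of 1.76 Å for C2-C9 and 1.89 Å for C7-C9 at the saddle point of step 1. A word on the next numbers: charges are IAO charges and bond orders are Wiberg bond orders in the IAO basis, at B3LYP-D3(BJ)/def2-SVP on the data set's geometries. The breaking bond shows a C2-C9 bond order of 0.59 at the saddle point of step 1 and the forming bond a C7-C9 bond order of 0.46. And the two bonds that only change their order? There you find a C7-O1 bond order of 1.18 and a C7-C2 bond order of 1.14.

Which of several like atoms carries a label into the next step is our convention, no finding; otherwise an atom keeps its label throughout.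

Now take `C/[CH:8]=[C:9](N)\[C:7]([OH:1])=[C:2](/N)O` as the reactant of the second step. Which atoms sit at the two ends of its four-carbon chain? C8 and C2. The computed step joins them: in step 2 C2-C8 forms. That closes a ring, and the product is `C[C@H]1C(N)=C(O)[C@@]1(N)O`, with labels `C[C@@H:8]1[C@:2](N)(O)[C:7]([OH:1])=[C:9]1N`. The ring as drawn has four members, all of them carbon. C7-C2 drops to a single bond, C9-C8 drops to a single bond, and C7-C9 rises to a double bond. The one double bond that is left lies inside the ring, between the carbon with the hydroxyl group and the carbon with the amino group. C2 keeps its amino and hydroxyl groups, C8 its methyl group and its hydrogen, and both are drawn as stereocentres.

At the saddle point of this step the reacting atoms form a ring of four atoms. How close have the two chain ends come? The structure has C2-C8 at 2.28 Å at the saddle point of step 2, with a C2-C8 bond order of 0.41. The other three ring bonds show a C7-C2 bond order of 1.16, a C7-C9 bond order of 1.46 and a C9-C8 bond order of 1.23.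

From the first structure to the last, by the labels: C7-C9 and C2-C8 are there at the end and were not at the start; C2-C9 was there at the start and is not at the end.

Are there other steps open to the open-chain molecule besides this ring closure? That question stays open here. That is the chemistry of the bonds; how high do the two saddle points stand?

A barrier counts from the molecule before its step, optimised on its own; all energies are electronic energies, without zero-point or thermal corrections, at B3LYP-D3/TZVP in the gas phase. Bond orders and charges are ours, at B3LYP-D3(BJ)/def2-SVP on the RGD1 data set's geometries; the energies, at B3LYP-D3/TZVP, are the set's own; it tied each saddle point to its reaction by a trained classifier and reports no path followed from any of them at a DFT level. The data set lists step 1 in the opposite direction: there the side told here as the reactant is listed as the product, and the barrier told here is counted from the data set's own energies of the saddle point and of that side. We have joined these steps, which the data set holds as separate entries: one entry's product is the next entry's reactant, and its energies in the two entries agree within 0.05 kcal/mol. The numbers do not say that a molecule would take this road. Step by step, in kcal/mol from the starting molecule, a minus sign for below: barrier 13.8, saddle point 13.8, product -49.9; barrier 37.4, saddle point -12.5, product -41.2.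

How is such a height built? Take one case: the product of step 1 lies 49.9 kcal/mol below the starting molecule; step 2's barrier is 37.4 kcal/mol; so its saddle point lies 12.5 kcal/mol below the starting molecule. Where is the top of this road? In the calculation the highest point of this chain is the saddle point of step 1, 13.8 kcal/mol above the starting molecule. And which rise do you find when you look from any point to a saddle point that comes behind it? By the computed energies, the largest rise from a point of this chain to a later saddle point is 37.4 kcal/mol, from the product of step 1 to the saddle point of step 2. Where do you stand after both steps? On the last structure: this chain ends 41.2 kcal/mol below the starting molecule. What does that say of the two steps? On that count, step 2 has the largest barrier, 37.4 kcal/mol, which is also the largest rise to any later saddle point: judged by electronic energy, it is the slowest step of this chain. One thing to keep apart in your notes: the slowest step of this chain is not its highest point: step 2 has the largest barrier, and the highest point is the saddle point of step 1.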